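The step `Br[C:1]#[N+:6][O-:2].CC(C)(C)C(=O)[CH:4]=[CH2:7]>>CC(C)(C)C(=O)[C@H:4]1[C:1](Br)=[N:6][O:2][CH2:7]1` has two bonds to make, C1-C4 and O2-C7, and no bond is severed. C1-N6 is drawn as a triple bond on the left and as a double bond on the right, and C4-C7 drops to a single bond. The partners can be read one at a time. In `[O-:2][N+:6]#[C:1]Br`, bromine sits on C1, C1 is triply bonded to N6, and N6 is bonded to O2; N6 carries a formal positive charge and O2 a formal negative charge. The three-atom unit C1, N6, O2 thus has C1 and O2 as its two ends. In `[CH2:7]=[CH:4]C(=O)C(C)(C)C`, C4 and C7 are the two carbons of the double bond: C7 is the methylene end, and C4 carries one hydrogen and a carbonyl group whose carbon bears a tert-butyl group. Each partner therefore offers two ends, and two pairings can be drawn. The reaction as written joins C1 to C4 and O2 to C7, which places the oxygen on the methylene end. In `CC(C)(C)C(=O)[C@@H:4]1[CH2:7][O:2][N:6]=[C:1]1Br`, the atoms C1, N6, O2, C7 and C4 make up a ring of five atoms. Bromine remains on C1, which is now a ring carbon double-bonded to N6. N6 and O2 stay joined, and neither bears a formal charge in the drawing of the product. C7 keeps its two hydrogens and is bonded to O2 and C4. C4 is a stereocentre as drawn, with the carbonyl group outside the ring. No bond of the carbonyl group or of the tert-butyl group changes in the drawing. All of this happens in one step, across one saddle point. At that saddle point the reacting atoms form a ring of five atoms, and the carbonyl group is s-cis to the reacting C4-C7 double bond.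

Energies are electronic, at B3LYP-D3(BJ)/def2-SVP; the barrier is counted from the complex of the two partners; each number in a solvent rests on single points at the gas-phase geometries and is set against the gas phase; 0.5 kcal/mol or less counts as about the same. The calculation gives a barrier of 11.2 kcal/mol in the gas phase for the step. Acetonitrile raises the barrier by 0.3 kcal/mol in the conductor-like model and lowers it by 0.4 kcal/mol in SMD: both count as about the same as in the gas phase. Toluene raises the barrier by 0.1 kcal/mol in the conductor-like model and lowers it by 0.2 kcal/mol in SMD: both count as about the same as in the gas phase. In the conductor-like model the barrier comes out about the same in acetonitrile and in toluene: 0.2 kcal/mol apart. The charges are IAO charges. The labelled atoms are C1, N6 and O2 of the bromine-bearing partner and C4 and C7 of the partner with the carbonyl group; at them C1-C4 and O2-C7 form, C1-N6 is drawn triple on the left and double on the right, and C4-C7 drops to a single bond. At the transition state the labelled atoms bear 0.25 e less charge, signs aside, than at the reactant end of the path. Of every 100 steps computed alike whose labelled atoms bear over 0.10 e less charge, signs aside, at the transition state, acetonitrile in the conductor-like model lowers the barrier in 31, leaves it about the same in 36 and raises it in 33: this step is one of the 36 with about the same barrier; in SMD acetonitrile leaves this step's barrier about the same.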